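`O=[C:7]=[NH:2].C=[CH:3]NC(=O)O`

Student: How high is the barrier for this step, and how much does the number move when the level of theory changes?

Tutor: Begin with the ring in which the bonds change. At the saddle point the reacting atoms form a ring of four: C3, C7, N2 and H3. You can read the whole step off that ring. The two molecules are `O=[C:7]=[NH:2]` and `C=[CH:3]NC(=O)O`. In the second of them C3 is the alkene carbon that carries the carbamic acid nitrogen, and it also holds H3. In the other molecule, C7 is the central carbon, with oxygen on one side and N2 on the other.

Now go round the ring. C7-C3 forms, which ties the two molecules into one. C3-H3 breaks, and N2-H3 forms, so the hydrogen passes from carbon to nitrogen. C7-N2 drops to a single bond. What comes out is `C=[C:3](NC(=O)O)[C:7](=O)[NH2:2]`, a primary amide group standing on C3, where H3 used to be; the methylene end and the carbamic acid group are drawn as they were at the start.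

The structures tell us which bonds change; they give no energy. For that we need a convention, and here energies are given in electronic energy at B3LYP-D3(BJ)/def2-SVP in the gas phase, unless something else is named, and a barrier is counted from the separated molecules. The saddle point and the minima on both sides of it were optimised at B3LYP-D3(BJ)/def2-SVP, and every other level is a single point on those same geometries.

So there are two open questions. What barrier does each level give? And by how much does each of them differ from the value at the geometry's own level?

To the barriers, then: on the geometries optimised at B3LYP-D3(BJ)/def2-SVP, the saddle point's and those of the minima on both sides, the barrier in electronic energy above the separated molecules in the gas phase comes to 62.8 kcal/mol at B3LYP/def2-SVP, 64.2 kcal/mol at M06-2X/def2-TZVP, 63.4 kcal/mol at ωB97M-V/def2-TZVP and 58.1 kcal/mol at B3LYP-D3(BJ)/def2-SVP.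

Next come the shifts against the geometry's own level, taken in the same order of levels. With the same functional and basis set, going from B3LYP-D3(BJ)/def2-SVP to B3LYP/def2-SVP//B3LYP-D3(BJ)/def2-SVP, in electronic energy in the gas phase, raises the barrier, counted from the separated molecules, by 4.8 kcal/mol. For the next functional, going from B3LYP-D3(BJ)/def2-SVP to M06-2X/def2-TZVP//B3LYP-D3(BJ)/def2-SVP, in electronic energy in the gas phase, raises the barrier, counted from the separated molecules, by 6.2 kcal/mol. For the remaining one, going from B3LYP-D3(BJ)/def2-SVP to ωB97M-V/def2-TZVP//B3LYP-D3(BJ)/def2-SVP, in electronic energy in the gas phase, raises the barrier, counted from the separated molecules, by 5.3 kcal/mol.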